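The question: how high is the barrier of the step below, and how far does that number differ from one level of theory to another?

One reactant, `C=C/C=C/[c:4]1o[cH:1][cH:9][cH:7]1`, is a five-membered ring with one oxygen atom. C4 and C1 are the two ring carbons bonded to that oxygen; C4 carries a four-carbon chain with two double bonds, and C1 carries a hydrogen. The other reactant, `O=C1C=C(Br)C(=O)[CH:3]=[CH:8]1`, is a six-membered ring with two carbonyl groups. C3 and C8 are joined by a double bond, each of them carries a hydrogen, and each is bonded to a carbonyl carbon. A bromine atom sits on the ring's other double bond, on the carbon next to the carbonyl carbon that is bonded to C3.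

As drawn, the two molecules combine like this: `C=C/C=C/[c:4]1o[cH:1][cH:9][cH:7]1.O=C1C=C(Br)C(=O)[CH:3]=[CH:8]1>>C=C/C=C/[C@:4]12O[C@H:1]([CH:9]=[CH:7]1)[C@H:8]1C(=O)C=C(Br)C(=O)[C@@H:3]21`. As drawn, from left to right, this step is a Diels-Alder reaction. Two bonds form, C4-C3 and C1-C8. In the drawn product C3-C8 is a single bond, C4-C7 and C9-C1 have each dropped to a single bond, and C7-C9 has risen to a double bond.

The saddle point and the minima on both sides were optimised at B3LYP-D3(BJ)/def2-SVP in the gas phase; every other level here is a single point on those geometries. At the saddle point the reacting atoms form a ring of six atoms, and the transition state is exo. Two questions are open. How high is the barrier at each level? How far does each value lie from that of the geometry's own level?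

From here on, here the level is B3LYP-D3(BJ)/def2-SVP in the gas phase, energies are told in electronic energy and a barrier is measured from the separated molecules, save where something else is named. The starting value is a 9.3 kcal/mol barrier above the separated molecules, in electronic energy at B3LYP-D3(BJ)/def2-SVP in the gas phase. The first single point on those geometries yields a 23.5 kcal/mol barrier above the separated molecules, in electronic energy at B3LYP/def2-SVP//B3LYP-D3(BJ)/def2-SVP in the gas phase. What does another functional with another basis set give? One such single point delivers a 9.0 kcal/mol barrier above the separated molecules, in electronic energy at PBE0-D3(BJ)/def2-TZVP//B3LYP-D3(BJ)/def2-SVP in the gas phase. A third basis set enters with an 11.6 kcal/mol barrier above the separated molecules, in electronic energy at M06-2X/6-31G(d)//B3LYP-D3(BJ)/def2-SVP in the gas phase. Two further single points close the series. The first of them brings a 15.7 kcal/mol barrier above the separated molecules, in electronic energy at ωB97X-D/def2-TZVP//B3LYP-D3(BJ)/def2-SVP in the gas phase. The second brings a 14.0 kcal/mol barrier above the separated molecules, in electronic energy at ωB97M-V/def2-TZVP//B3LYP-D3(BJ)/def2-SVP in the gas phase.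

Now the two ends of the path, taken in the same sequence of levels. The calculation starts from a -1.0 kcal/mol reaction energy between the separate, relaxed molecules of the two sides, in electronic energy at B3LYP-D3(BJ)/def2-SVP in the gas phase. Beside it stands an 11.3 kcal/mol reaction energy between the separate, relaxed molecules of the two sides, in electronic energy at B3LYP/def2-SVP//B3LYP-D3(BJ)/def2-SVP in the gas phase. Next comes a -6.5 kcal/mol reaction energy between the separate, relaxed molecules of the two sides, in electronic energy at PBE0-D3(BJ)/def2-TZVP//B3LYP-D3(BJ)/def2-SVP in the gas phase. The series continues with a -7.6 kcal/mol reaction energy between the separate, relaxed molecules of the two sides, in electronic energy at M06-2X/6-31G(d)//B3LYP-D3(BJ)/def2-SVP in the gas phase. After that stands a -4.6 kcal/mol reaction energy between the separate, relaxed molecules of the two sides, in electronic energy at ωB97X-D/def2-TZVP//B3LYP-D3(BJ)/def2-SVP in the gas phase. The series ends with a -8.9 kcal/mol reaction energy between the separate, relaxed molecules of the two sides, in electronic energy at ωB97M-V/def2-TZVP//B3LYP-D3(BJ)/def2-SVP in the gas phase.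

What remains is the distance of each barrier from the value at the geometry's own level. Set against B3LYP-D3(BJ)/def2-SVP, B3LYP/def2-SVP//B3LYP-D3(BJ)/def2-SVP raises the barrier, counted from the separated molecules, by 14.2 kcal/mol; both barriers are in electronic energy in the gas phase. For the next single point, set against B3LYP-D3(BJ)/def2-SVP, PBE0-D3(BJ)/def2-TZVP//B3LYP-D3(BJ)/def2-SVP moves the barrier, counted from the separated molecules, by 0.3 kcal/mol: the two values count as about the same; both barriers are in electronic energy in the gas phase. With the third basis set, set against B3LYP-D3(BJ)/def2-SVP, M06-2X/6-31G(d)//B3LYP-D3(BJ)/def2-SVP raises the barrier, counted from the separated molecules, by 2.3 kcal/mol; both barriers are in electronic energy in the gas phase. For the first of the two closing single points, set against B3LYP-D3(BJ)/def2-SVP, ωB97X-D/def2-TZVP//B3LYP-D3(BJ)/def2-SVP raises the barrier, counted from the separated molecules, by 6.4 kcal/mol; both barriers are in electronic energy in the gas phase. For the second, set against B3LYP-D3(BJ)/def2-SVP, ωB97M-V/def2-TZVP//B3LYP-D3(BJ)/def2-SVP raises the barrier, counted from the separated molecules, by 4.7 kcal/mol; both barriers are in electronic energy in the gas phase.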